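In `C[CH:3](C)[C@:7](C)(N)[OH:9]>>C[C:7](N)=[O:9].C[CH2:3]C`, C3-H9 forms. O9-H9 breaks. C7-C3 breaks. This step is classed by the bonds that change in it: a carbon-hydrogen bond forms, a carbon-carbon bond breaks, a hydrogen-oxygen bond breaks and a carbon-oxygen single bond becomes a double bond; the other members are steps that start from one molecule, taken from two public data sets and computed anew, that share this pattern. The class takes in which changing bonds share an atom and leaves out all else in a structure; in size the members go up to 10 non-hydrogen atoms. The reactant, `C[CH:3](C)[C@:7](C)(N)[OH:9]`, is a hemiaminal, with a hydroxyl group and an amino group on the same carbon. C7 is a stereocentre as drawn: its four different substituents are a methyl group, the amino group, the hydroxyl oxygen O9 and the isopropyl group, which is attached through C3. O9 is bonded to C7 and to H9. C3 bears two methyl groups and one hydrogen beside its bond to C7. H9 and C3 are separated by O9 and C7 in the reactant, and the hydrogen's new partner is the carbon attached to C7. At the saddle point, the reacting atoms C3, C7, O9 and H9 form a ring of four atoms. The step gives two molecules, the amide `C[C:7](N)=[O:9]` and the alkane `C[CH2:3]C`. C7-O9 rises to a double bond, which is the new feature of the amide, and C7 now bears three substituents. In propane, the new carbon-hydrogen bond stands at C3, where the bond to C7 was in the reactant. One level throughout, B3LYP-D3(BJ)/def2-SVP, geometries and harmonic frequencies included; 298.15 K, an ideal gas at 1 atm; in this class one molecule passes through the saddle point; each barrier is taken from the minimum at the reactant end of the path. From electronic to Gibbs free energy a barrier adds three changes: zero-point energy, thermal enthalpy, and entropy times minus the temperature. This step's barrier goes from 67.0 kcal/mol in electronic energy to 60.7 kcal/mol in free energy: by -6.3 kcal/mol. One molecule keeps its translation and nearly all its rotation: the entropy term alone comes to -1.2 kcal/mol. -5.2 kcal/mol is the median correction over 191 of the class's steps, and -6.4 kcal/mol to -3.9 kcal/mol holds four in five of them; the step told here lies inside that range. A margin of 1.3 kcal/mol around the electronic barrier less 5.2 kcal/mol took in at least four in five of these steps: keep it for a further step. 67.0 kcal/mol less 5.2 kcal/mol leaves 61.8 kcal/mol; computed: 60.7 kcal/mol; the gap, 1.1 kcal/mol, lies inside the margin.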